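How high is the barrier of the step `COC(=O)[C:9]1=[C:6](OC(C)=O)[O:10][C:4](=[O:2])[C:8]1=[O:3]>>COC(=O)[C:9]([C:6](OC(C)=O)=[O:10])=[C:8]=[O:3].[C-:4]#[O+:2]`?

Two bonds have to break, O10-C4 and C4-C8. No bond forms between atoms that were apart in the reactant. Both breaks fall on C4, the carbonyl carbon that stands between the ring oxygen and the second carbonyl carbon, so C4 leaves with O2 as carbon monoxide.

The reactant holds a five-membered ring with one oxygen atom in it. Its members, going round, are C9, C6, O10, C4 and C8. C4 and C8 each carry a carbonyl oxygen outside the ring, O2 and O3, so the two carbonyl carbons stand next to each other. C9 bears the methyl ester group and is joined by a drawn double bond to C6, which bears the acetoxy group.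

With O10-C4 and C4-C8 broken, O10 keeps only C6 as a neighbour, and C8 keeps only C9 and O3. O10-C6 rises to a double bond, so C6 becomes the carbonyl carbon of an acyl group that still carries the acetoxy oxygen. C9-C6 drops to a single bond. C8-C9 rises to a double bond, and C8 then has two double bonds, one to C9 and one to O3: that unit is a ketene. C4-O2, drawn double in the reactant, is drawn triple in carbon monoxide, with a formal minus on carbon and a formal plus on oxygen. The drawn organic product holds no ring: C9 stands at the centre of a chain and bears the ester group, the ketene carbon and the acyl carbon.

Each number in a solvent rests on single points at the gas-phase geometries, in electronic energy at B3LYP-D3(BJ)/def2-SVP, and is set against the gas phase; the barrier is counted from the minimum at the reactant end of the path; up to 0.5 kcal/mol counts as about the same.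

In the calculation the step has a barrier of 21.4 kcal/mol in the gas phase.

The ester group on C9 and the acetoxy group on C6 hold no bond that changes as drawn.

With the conductor-like model, acetonitrile raises the barrier by 2.4 kcal/mol; toluene raises it by 1.3 kcal/mol.

With SMD, acetonitrile raises the barrier by 3.5 kcal/mol; toluene raises it by 2.3 kcal/mol.

C4 and O2 are the two atoms of the second product.

The two continuum models part most for acetonitrile: SMD gives a barrier 1.1 kcal/mol higher than the conductor-like model.

Charges are IAO charges.

The labelled atoms are the two carbonyl carbons of the ring, C4 and C8, their oxygens O2 and O3, the ring oxygen O10, and C6 and C9, the carbons of the drawn ring double bond; at them O10-C4 and C4-C8 break, O10-C6 rises to a double bond, C8-C9 rises to a double bond, C9-C6 drops to a single bond, and C4-O2 becomes the triple bond of carbon monoxide.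

At the transition state the labelled atoms bear about as much charge, signs aside, as at the reactant end of the path.

Of every 100 steps computed alike whose labelled atoms bear about as much charge, signs aside, at the transition state, acetonitrile in the conductor-like model lowers the barrier in 48, leaves it about the same in 35 and raises it in 17: this step is one of the 17 with the higher barrier; in SMD acetonitrile raises this step's barrier.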